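`C[C:9](/[N:4]=[CH:5]\C)=[C:8](N)N`

Two amino groups sit on C8, a methyl group sits on C9, and C5 carries a methyl group and a hydrogen in the reaction as drawn: `C[C:9](/[N:4]=[CH:5]\C)=[C:8](N)N>>C[C:9]1=[N:4][CH:5](C)[C:8]1(N)N`. The bonds that change in this step: a carbon-carbon bond forms, a carbon-nitrogen single bond becomes a double bond, a carbon-carbon double bond becomes a single bond and a carbon-nitrogen double bond becomes a single bond; the members of its class, steps that start from one molecule, drawn from a public data set and recomputed here, share this pattern. For the class it counts which bonds change and which of them share an atom, nothing else in the molecule; no member has more than 10 non-hydrogen atoms.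

What is the reactant? It is an open chain whose reacting atoms run C8, C9, N4, C5. C8 is doubly bonded to C9, C9 is singly bonded to N4, and N4 is doubly bonded to C5. N4 carries no hydrogen and no group, only its bonds to C9 and C5.

Which bonds must change? C8 and C5, the two ends of this four-atom unit, share no bond in the reactant, and C8-C5 forms. C8-C9 drops to a single bond, C9-N4 rises to a double bond, and C5-N4 drops to a single bond.

What is new in the product? A four-membered ring closes. C8 now has four single bonds, two of them to its amino groups. C5 has a single bond to each ring neighbour beside its methyl group and hydrogen. The one double bond of the ring joins C9, which keeps its methyl group, to N4.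

Both barriers are electronic energies in the gas phase, counted from the minimum at the reactant end of the path, on geometries from B3LYP-D3(BJ)/def2-SVP. +0.5 kcal/mol: by so much this step's barrier moves from B3LYP-D3(BJ)/def2-SVP, 42.3 kcal/mol, to ωB97M-V/def2-TZVP, 42.8 kcal/mol. Over 289 steps of the class, computed alike, that change has a median of -0.8 kcal/mol; its middle eight tenths run from -3.4 kcal/mol to +0.7 kcal/mol: this step lies inside that span. The class moves by -0.8 kcal/mol in the median, by less than its allowance; on a single step the median may help or not; the barrier at ωB97M-V/def2-TZVP of a next step computed alike is estimated by its barrier at B3LYP-D3(BJ)/def2-SVP with the class's median added, give or take 2.6 kcal/mol: it held in eight of ten or more of these steps. If nothing is added, this step's barrier at B3LYP-D3(BJ)/def2-SVP is 0.5 kcal/mol off the one at ωB97M-V/def2-TZVP; adding the median gives 41.5 kcal/mol and leaves 1.3 kcal/mol: within the allowance; here the barrier at B3LYP-D3(BJ)/def2-SVP taken as it is lies nearer than the sum. This step is one of the 289 steps counted.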